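Let us put the reaction on the board, `N[NH:5]CC[CH:4]=O>>N[N:5]1CC[C:4]1=O.[H][H]`, and begin with the forecaster's first thought. The forecaster pictured N5 closing onto C4 while H4 and H5 leave as one hydrogen molecule, and it pictured the four atoms rearranging at once in a four-centre arrangement.

What we can read off the drawing ourselves is plain enough. The reactant is `N[NH:5]CC[CH:4]=O`, an open chain with an aldehyde group at one end and N5 two carbons away from C4. The products are `N[N:5]1CC[C:4]1=O`, a four-membered ring that holds N5 and C4 as neighbours, and `[H][H]`. N5-C4 forms and H5-H4 forms. C4-H4 breaks and N5-H5 breaks. The reacting atoms themselves make a ring of four.

Now the reasoning toward the height. The forecaster reasoned that the two hydrogens are matched in polarity, the one on carbon leaving like a hydride and the one on nitrogen like a proton. It reasoned that this matching should keep the cost under that of a nonpolar four-centre loss of hydrogen. The forecaster argued that the cost would remain very high all the same, because four-centre hydrogen transfers were thought to be intrinsically costly and because the short tether would force N5 onto C4 through a narrow angle. The forecaster judged that the amino group next to N5 could help the nitrogen as a nucleophile but could do nothing about that geometry.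

Then the look of the saddle point. The forecaster expected a four-membered lactam plus hydrogen to lie above the reactant in energy. It reasoned that a high and uphill step should have a late transition state, with the breaking bonds much stretched. For the two breaking bonds the forecaster expected N5-H5 to be the more advanced in proton-like transfer though starting shorter, and it expected H4 to depart from the more reluctant carbon.

So much for the expectation; we turn to the geometry. At the four reacting atoms the calculation gives lengths of 1.08 Å for H5-H4 and 1.65 Å for N5-C4 and 1.66 Å for C4-H4 and 1.26 Å for N5-H5 at the transition state. Before we speak of how much bonding stands behind those distances, a word on definitions: the bond orders are of Wiberg's kind, in the IAO basis and the charges are IAO charges, at B3LYP-D3(BJ)/def2-SVP on the data set's geometries. On the two breaking bonds, the bond order of N5-H5 at the transition state, 0.44, is larger than that of C4-H4, 0.31. On the two forming bonds, the bond order of H5-H4 at the transition state, 0.34, is smaller than that of N5-C4, 0.69. For the polarity of the two hydrogens the calculation gives -0.23 e on H4 at the transition state and 0.21 e on H5. On how far each breaking bond has come: C4-H4 stands at 65% of its change in bond order, and N5-H5 stands at 52% of its change in bond order. So the forecaster's expectation that N5-H5 would be the more advanced does not hold. For the set of four, the four forming and breaking bonds have made 51% of their change in bond order on average.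

Now we need energies, and the convention comes in here: barriers are counted from the reactant as the data set optimised it on its own; unless something else is named they are given in electronic energy, in the gas phase, at B3LYP-D3/TZVP. The energies are the RGD1 data set's own, at B3LYP-D3/TZVP; the set assigned the saddle point to this reaction with a trained classifier and reports no path followed from it at a DFT level; bond orders and charges are ours, at B3LYP-D3(BJ)/def2-SVP on the data set's geometries. For the forward direction the calculation gives a barrier of 78.3 kcal/mol in electronic energy at B3LYP-D3/TZVP in the gas phase (above the reactant as the data set optimised it on its own). Between the two sides it gives a reaction energy of 14.7 kcal/mol in electronic energy at B3LYP-D3/TZVP in the gas phase (between the molecules of the two sides, each as the data set optimised it on its own). For the way back it gives a 63.5 kcal/mol reverse barrier in electronic energy at B3LYP-D3/TZVP in the gas phase (above the separate products, each as the data set optimised it on its own).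

We can now go through the items one by one. On the height: the blind forecast of 62.0 kcal/mol for the barrier in electronic energy at B3LYP-D3/TZVP in the gas phase (above the reactant as the data set optimised it on its own) lies 16.3 kcal/mol under the calculated value. On the position of the saddle point: the blind forecast that the transition state would be late does not hold: the transition state is central. On the bond from carbon to hydrogen: the blind forecast of 1.50 Å for C4-H4 at the transition state is 0.16 Å shorter than the calculated value. On the bond from nitrogen to hydrogen: the forecast of 1.40 Å for N5-H5 is 0.14 Å longer than the calculated value and counts as a hit.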